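Which bonds have to be made and broken in `O=[C:4]=[CH:3]Br.C[C:6]1=[CH:9]C1>>C[C@:6]12C[C@H:9]1[C@@H:3](Br)[C:4]2=O`?

As drawn, from left to right, this step is a [2+2] cycloaddition of a ketene with an alkene to a cyclobutanone. C3-C9 forms and C4-C6 forms, and these are the two new bonds on the product side. No bond breaks outright: C3-C4 drops to a single bond, and C6-C9 drops to a single bond. The ketene on the left is bromoketene, in which C4 bears the oxygen and C3 carries the bromine and one hydrogen. The alkene beside it is methylcyclopropene, a three-membered carbon ring. Here C6 carries the methyl group, C9 carries one hydrogen, and a methylene carbon links the two. On the right stands a single molecule, a cyclobutanone with a three-membered ring fused to it. The two rings share C6-C9. In the product C6 is bonded to four carbon atoms, and the drawing defines the configuration at C3, C6 and C9.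

The geometries come from B3LYP-D3(BJ)/def2-SVP and stay the same at both levels; electronic energies in the gas phase are used throughout; by reaction energy is meant the difference between the separate, relaxed molecules of the two sides. This step's reaction energy is -56.8 kcal/mol at M06-2X/def2-TZVP and -59.8 kcal/mol at ωB97M-V/def2-TZVP: the reaction energy shifts by -3.0 kcal/mol. For this class (85 counted steps), shifts run from -3.6 kcal/mol to -2.5 kcal/mol in eight cases of ten, with a median of -2.9 kcal/mol; this step is among those counted and lies inside that span. Given a further step of the class, its reaction energy at M06-2X/def2-TZVP less 2.9 kcal/mol stands for the one at ωB97M-V/def2-TZVP, give or take 0.7 kcal/mol, that span's farthest reach from its median; it is the shift's spread that the margin measures: how near either level comes to the true value is another matter. Worked on this step, -56.8 kcal/mol less 2.9 kcal/mol makes -59.7 kcal/mol; the value computed at ωB97M-V/def2-TZVP is -59.8 kcal/mol; the difference, 0.1 kcal/mol, is inside the margin.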